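Which groups sit on the reacting atoms? The step as drawn is `C=CC[N+:1](=[CH2:8])[O-:6].CN(C)C(=O)[CH:5]=[CH2:3]>>C=CC[N:1]1[CH2:8][C@@H:5](C(=O)N(C)C)[CH2:3][O:6]1`. In the first partner, N1 carries an allyl group, the oxygen O6 and a double bond to the methylene carbon C8; N1 bears a formal positive charge and O6 a formal negative one. In the second partner, C5 carries the dimethylcarbamoyl group, and C3 is the methylene end of the double bond C5-C3.

The step drawn here, read from left to right, is a 1,3-dipolar cycloaddition of a nitrone to an alkene.

Which bonds change? Two bonds form, C8-C5 and O6-C3. C8-N1 drops to a single bond, and C5-C3 drops to a single bond. The product is a ring of five atoms, N1, C8, C5, C3 and O6, with the dimethylcarbamoyl group on C5. The transition state is exo, with the amide carbonyl group s-trans to the reacting double bond C5-C3.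

How high should the climb be, and how much energy should the step release? The forecaster mistakenly reasoned that this orientation, which in fact joins the nitrone's nucleophilic oxygen to the alkene's electrophilic end, would run against the dominant orbital match, and on that premise it expected a somewhat higher barrier than for the opposite orientation. The forecaster judged the amide a moderate acceptor, so activation of the alkene should be modest. The forecaster reasoned that trading two pi bonds for two sigma bonds would make the step strongly exothermic, and that the new ring would cost only a little.

So how high is the barrier? For the energies below, unless something else is named, an energy here is an electronic energy at ωB97M-V/def2-TZVP on geometries from B3LYP-D3(BJ)/def2-SVP in the gas phase and a barrier is counted from the separated molecules. The calculation gives a barrier of 10.0 kcal/mol in electronic energy above the separated molecules at ωB97M-V/def2-TZVP//B3LYP-D3(BJ)/def2-SVP in the gas phase. On that climb, the blind forecast of 16.0 kcal/mol for the barrier in electronic energy above the separated molecules at ωB97M-V/def2-TZVP//B3LYP-D3(BJ)/def2-SVP in the gas phase came out 6.0 kcal/mol too high.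

Does the starting point of the count matter? The two partners also form a complex at the reactant end of the path. Counting from that minimum yields a barrier of 14.3 kcal/mol in electronic energy above the complex of the two partners at ωB97M-V/def2-TZVP//B3LYP-D3(BJ)/def2-SVP in the gas phase. The distance between the two zeros can also be read at the level of the geometries. Counted from the complex of the two partners the barrier in electronic energy at B3LYP-D3(BJ)/def2-SVP in the gas phase is 6.1 kcal/mol higher than counted from the separated molecules. One caution: in a basis of this size each partner borrows the other's basis functions once the two are close, which lowers the complex and the transition state by a few kcal/mol against the separated molecules (basis-set superposition).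

What do other levels give on the same structures? On the geometries optimised at B3LYP-D3(BJ)/def2-SVP, the saddle point's and those of the minima on both sides, the barrier in electronic energy above the separated molecules in the gas phase comes to 4.9 kcal/mol at B3LYP-D3(BJ)/def2-SVP, 4.1 kcal/mol at B3LYP-D3(BJ)/6-31G(d), 9.9 kcal/mol at B3LYP-D3(BJ)/def2-TZVP, 5.3 kcal/mol at M06-2X/6-31G(d) and 10.0 kcal/mol at ωB97M-V/def2-TZVP. Taking each in turn, set against B3LYP-D3(BJ)/def2-SVP, B3LYP-D3(BJ)/6-31G(d)//B3LYP-D3(BJ)/def2-SVP moves the barrier, counted from the separated molecules, by 0.8 kcal/mol: the two values count as about the same; both barriers are in electronic energy in the gas phase. Next, with another functional, set against B3LYP-D3(BJ)/def2-SVP, M06-2X/6-31G(d)//B3LYP-D3(BJ)/def2-SVP moves the barrier, counted from the separated molecules, by 0.4 kcal/mol: the two values count as about the same; both barriers are in electronic energy in the gas phase. With the triple-zeta basis, set against B3LYP-D3(BJ)/def2-SVP, B3LYP-D3(BJ)/def2-TZVP//B3LYP-D3(BJ)/def2-SVP raises the barrier, counted from the separated molecules, by 5.0 kcal/mol; both barriers are in electronic energy in the gas phase.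

What does a continuum around the molecules do? Going from the gas phase to a conductor-like polarizable continuum model of acetonitrile at B3LYP-D3(BJ)/def2-SVP, in electronic energy, raises the barrier, counted from the separated molecules, by 3.3 kcal/mol, and going from the gas phase to the SMD (solvation model based on density) continuum model of acetonitrile at B3LYP-D3(BJ)/def2-SVP, in electronic energy, raises the barrier, counted from the separated molecules, by 2.4 kcal/mol. Next, going from the gas phase to a conductor-like polarizable continuum model of toluene at B3LYP-D3(BJ)/def2-SVP, in electronic energy, raises the barrier, counted from the separated molecules, by 1.7 kcal/mol, and going from the gas phase to the SMD (solvation model based on density) continuum model of toluene at B3LYP-D3(BJ)/def2-SVP, in electronic energy, raises the barrier, counted from the separated molecules, by 1.4 kcal/mol.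

Where does the step lead? The path has a -29.8 kcal/mol reaction energy in electronic energy between the minima at the two ends of the path at ωB97M-V/def2-TZVP//B3LYP-D3(BJ)/def2-SVP in the gas phase. The same path has a -24.3 kcal/mol reaction energy in electronic energy between the minima at the two ends of the path at B3LYP-D3(BJ)/def2-SVP in the gas phase. The two sides have a -34.8 kcal/mol reaction energy in electronic energy between the separate, relaxed molecules of the two sides at ωB97M-V/def2-TZVP//B3LYP-D3(BJ)/def2-SVP in the gas phase. The blind forecast of -26.0 kcal/mol for the reaction energy in electronic energy between the separate, relaxed molecules of the two sides at ωB97M-V/def2-TZVP//B3LYP-D3(BJ)/def2-SVP in the gas phase came out 8.8 kcal/mol too high.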